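What barrier and what transition state does the step `CC[C:3](CC)([CH2:4]C(F)(F)F)[S@:2](C)=[O:5]>>CC[C:3](CC)=[CH:4]C(F)(F)F.C[S:2][OH:5]` have?

The forecaster reasoned that a fully substituted C3 would weaken the C3-S2 bond and would tolerate positive character. That should push the transition state toward a well-stretched C3-S2 bond. The forecaster reasoned that the trifluoromethyl group on C4 would make H4 appreciably acidic and would stabilize negative character on C4. That should advance the transfer of H4 to O5 at the transition state. The forecaster concluded that these two opposing pulls would settle on a central transition state. The stretch of C3-S2 and the transfer of H4 should then be about equally done. H4-O5 should still be clearly longer there than a normal hydroxyl bond. The forecaster thought the tertiary carbon and the acidified hydrogen would lower the cost of the step. The forecaster judged that the trifluoromethyl group would somewhat destabilize the alkene. The entropic cost of the cyclic arrangement should add to the barrier.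

As drawn, from left to right, this step is a sulfoxide syn elimination.

Now the drawn structures. C3 carries two ethyl groups, C4 and S2. C4 carries H4 and the trifluoromethyl group, and S2 carries a methyl group and O5. As drawn, H4-C4 and C3-S2 break and H4-O5 forms, while C4-C3 rises to a double bond and S2-O5 drops to a single bond. The products are `CCC(=CC(F)(F)F)CC` and `CSO`.

Start with the bond to sulfur. The optimised structures have C3-S2 at 1.92 Å at the reactant end of the path and C3-S2 at 2.49 Å at the transition state. The forecast of 2.30 Å for C3-S2 turned out 0.19 Å too short.

Next comes the hydrogen in transit. The calculation places H4-C4 at 1.10 Å at the reactant end of the path and H4-C4 at 1.33 Å at the transition state. The hydrogen's new bond appears as H4-O5 at 0.97 Å at the product end of the path and as H4-O5 at 1.27 Å at the transition state. The forecast of 1.30 Å for H4-O5 turned out 0.03 Å too long, which counts as a hit.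

For the progress of the bonds, by bond order is meant the Wiberg bond order in the IAO basis, by charge the IAO charge, at B3LYP-D3(BJ)/def2-SVP. The saddle point has a bond order of 0.41 for H4-O5 at the transition state, a bond order of 0.47 for H4-C4 and a bond order of 0.39 for C3-S2. The bond between the two carbons stands at a bond order of 1.28 for C4-C3. Measured along the way, H4-O5 has covered 48% of the way to its product bond order, and C3-S2 has covered 51% of the way to its product bond order. The three forming and breaking bonds have made 49% of their change in bond order on average. The blind forecast that the transition state would be central holds: the saddle point is central. At the transition state, H4-O5, H4-C4 and C3-S2 are about equally far along.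

The motion at the saddle point is the next question, and the calculation finds a single imaginary frequency of 1038i cm-1. Within that motion, of the stretching of the three forming and breaking bonds in the imaginary mode, H4-O5 makes up 52%. Of the stretching of the three forming and breaking bonds in the imaginary mode, C3-S2 makes up 0%. Along the path H4-O5 and H4-C4 change together. The path has a single stage.

The charges come after that. At sulfur the calculation shows 1.00 e on S2 at the reactant end of the path and 0.61 e on S2 at the transition state. At oxygen the pair is -0.87 e on O5 at the reactant end of the path and -0.69 e on O5 at the transition state. At the carbon losing sulfur the pair is -0.07 e on C3 at the reactant end of the path and 0.08 e on C3 at the transition state.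

The energies remain. For these, the setting, unless another is named: free energy (harmonic, 1 atm), ωB97M-V/def2-TZVP//B3LYP-D3(BJ)/def2-SVP, the gas phase, with a barrier measured from the minimum at the reactant end of the path. The calculated step carries a reaction energy that comes to 4.4 kcal/mol between the minima at the two ends of the path, in free energy (harmonic, 1 atm) at ωB97M-V/def2-TZVP//B3LYP-D3(BJ)/def2-SVP in the gas phase. For the climb itself, the calculation gives a barrier that comes to 26.2 kcal/mol above the minimum at the reactant end of the path, in free energy (harmonic, 1 atm) at ωB97M-V/def2-TZVP//B3LYP-D3(BJ)/def2-SVP in the gas phase. The blind forecast of 27.0 kcal/mol for the barrier in free energy (harmonic, 1 atm) above the minimum at the reactant end of the path at ωB97M-V/def2-TZVP//B3LYP-D3(BJ)/def2-SVP in the gas phase turned out 0.8 kcal/mol too high, which counts as a hit.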